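`CC[C@@H]1[C@@H](C(=O)OC)[C@H:1]2[CH:2]=[N:8][C@:3]1(C)[N:4]=[N:7]2>>CC[C@@H]1[C@@H](C(=O)OC)[CH:1]=[CH:2][N:8]=[C:3]1C.[N:7]#[N:4]`

`COC(=O)[C@H]1[C@H](C(C)=O)[C@@:3]2(C)[N:8]=[CH:2][C@@H:1]1[N:7]=[N:4]2>>COC(=O)[C@H]1[C@H](C(C)=O)[C:3](C)=[N:8][CH:2]=[CH:1]1.[N:7]#[N:4]`

The pair shown is made of two reactions of a single class: each time, from left to right as drawn, a retro-Diels-Alder loss of dinitrogen from the bridged adduct of an azine and an alkene or allene.

The ethyl member and the acetyl member start from the same bridged skeleton. C1 and C3 are the bridgeheads, and three bridges of two atoms each join them: N7 and N4, C2 and N8, and a pair of saturated ring carbons. Each of those saturated carbons carries a group. In both members, the ester group stands on the one bonded to C1.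

On the right-hand side of each reaction there are two separate molecules: dinitrogen and a six-membered ring of five carbons and one nitrogen.

The bond changes are the same in both members. C3-N4 breaks and N7-C1 breaks, which cuts the nitrogen pair out of the skeleton as its own molecule, and N4-N7 rises to a triple bond. In the ring that remains, C1-C2 rises to a double bond, C3-N8 rises to a double bond, and C2-N8 drops to a single bond.

The one group that differs stands on the other saturated carbon, the one bonded to C3: an ethyl group in the ethyl member, an acetyl group in the acetyl member. On the left-hand side, this group is on the carbon next to bridgehead C3. On the right-hand side, it is on the ring carbon next to C3, which is now the carbon of the double bond to N8. In neither member does it sit on an atom whose bonds change.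

The reaction energies compared are electronic ones, for the gas phase; a difference of 1.0 kcal/mol or less is too close to call; above that, the lower reaction energy is the more negative or less positive one; the four numbers rest on the structures optimised at B3LYP-D3(BJ)/def2-SVP; both reaction energies are defined alike: the difference between the separate, relaxed molecules of the two sides, with the left-hand side subtracted.

At M06-2X/def2-TZVP the ethyl member shows a reaction energy of -37.2 kcal/mol, the acetyl member one of -39.2 kcal/mol, so that the acetyl member lies 2.0 kcal/mol lower.

Taken at ωB97M-V/def2-TZVP, the reaction energy is -35.1 kcal/mol in the ethyl member's case and -36.6 kcal/mol in the acetyl member's, so that the acetyl member lies 1.5 kcal/mol lower.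

The difference, the acetyl member's reaction energy less the ethyl member's, is what a formal exchange would cost or give: the acetyl member's reaction forwards together with the ethyl member's backwards.

From M06-2X/def2-TZVP to ωB97M-V/def2-TZVP, +2.1 kcal/mol is the shift of the ethyl member's reaction energy and +2.6 kcal/mol that of the acetyl member's; with its sign, the difference is -2.0 kcal/mol before and -1.5 kcal/mol after the change, 0.5 kcal/mol apart.

From 385 reactions of this class 416 pairs were formed and counted: a reaction energy shifts by 2.0 kcal/mol in the median, a difference by 0.2 kcal/mol (sizes only); eight in ten differences change by 0.3 kcal/mol at most; ranking is possible at M06-2X/def2-TZVP for 201 pairs: at ωB97M-V/def2-TZVP the ranking comes out the same in 183, opposite in none, too close to call in 18; this pair was itself counted for the class.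

On a further pair from this class, no correction is applied: the difference at M06-2X/def2-TZVP is taken over at ωB97M-V/def2-TZVP, and eight times out of ten that misses by 0.3 kcal/mol or less; of the 201 ranked pairs the ranking survives in 183; for a single reaction energy the median shift is 2.0 kcal/mol: at least twice a difference's 0.2 kcal/mol; the accuracy of either level is not what these counts test.

For this pair the rule is off by 0.5 kcal/mol, a miss outside the 0.3 kcal/mol that covers eight pairs in ten; the ranking is the same both times: the acetyl member lies lower at M06-2X/def2-TZVP and at ωB97M-V/def2-TZVP.

How often such an estimate holds was counted on some computed cases of the class; for further cases it may hold less often.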